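`FC(F)(F)OC[C@@:9]1([Cl:4])[N:3]=[N:5]1>>FC(F)(F)OC[C:9][Cl:4].[N:3]#[N:5]`

`O=C(C[C@@:9]1([Cl:4])[N:3]=[N:5]1)C(F)(F)F>>O=C(C[C:9][Cl:4])C(F)(F)F.[N:3]#[N:5]`

Read from left to right, both reactions drawn here are of one class: each is a loss of dinitrogen from a diazirine to a carbene.

One group separates these two structures: the trifluoromethoxy member carries a trifluoromethoxy group at the spot where the trifluoroacetyl member carries a trifluoroacetyl group. The first group is attached through its oxygen, the second through its carbonyl carbon. The rest of the drawing is the same in both. Each starting molecule has a three-membered ring made of one carbon and two nitrogens, with a double bond between the nitrogens. The ring carbon also bears a chlorine and a methylene carbon, and the changed group sits on that methylene carbon. In both members the ring carbon is C9, its chlorine is Cl4, and the nitrogens are N3 and N5. The methylene carbon is bonded directly to C9, which places the changed group two bonds away from C9, on an atom with no bond breaking. Two bonds break, C9-N3 and C9-N5, and the drawing shows no bond forming between separate atoms. N3 and N5 come away as dinitrogen, drawn with a triple bond. C9 ends up as the carbene carbon, bonded to Cl4 and to the methylene carbon with its group.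

Two barriers that lie 1.0 kcal/mol or less apart count as too close to call; each structure is the one optimised at B3LYP-D3(BJ)/def2-SVP, whatever the level of its energy; the two barriers have the same kind of zero: the reactant at its lowest located minimum; all barriers here are electronic energies in the gas phase.

The barriers at B3LYP-D3(BJ)/def2-SVP are 31.8 kcal/mol for the trifluoromethoxy member and 34.1 kcal/mol for the trifluoroacetyl member; the gap is 2.3 kcal/mol, and the lower barrier is the trifluoromethoxy member's.

At ωB97M-V/def2-TZVP, the trifluoromethoxy member has a barrier of 31.4 kcal/mol and the trifluoroacetyl member one of 35.8 kcal/mol: the trifluoromethoxy member has the lower barrier, by 4.4 kcal/mol.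

The trifluoromethoxy member's barrier moves by -0.4 kcal/mol from B3LYP-D3(BJ)/def2-SVP to ωB97M-V/def2-TZVP, the trifluoroacetyl member's by +1.7 kcal/mol; taken as the trifluoroacetyl member's barrier less the trifluoromethoxy member's, the gap is +2.3 kcal/mol at B3LYP-D3(BJ)/def2-SVP and +4.4 kcal/mol at ωB97M-V/def2-TZVP, a move of 2.1 kcal/mol.

With 102 pairs of 78 reactions of this class counted, a gap moves by 0.6 kcal/mol in the median where a barrier moves by 0.6 kcal/mol (sizes alone), and by 1.2 kcal/mol or less in eight pairs of ten; the order that is called at B3LYP-D3(BJ)/def2-SVP, in 60 pairs, stands at ωB97M-V/def2-TZVP in 58, is turned round in none and is too close to call in 2; the count takes in this pair too.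

If a further pair of this class is in question, the gap at B3LYP-D3(BJ)/def2-SVP carries over to ωB97M-V/def2-TZVP as it is, within 1.2 kcal/mol in eight cases of ten; a single barrier moves no further here than a gap: 0.6 kcal/mol in the median against 0.6 kcal/mol; these numbers are on the change of level alone, not on how true either level is.

With 2.1 kcal/mol, the move of this pair's gap lies beyond the allowance of 1.2 kcal/mol; the order of the two holds, with the trifluoromethoxy member the lower at B3LYP-D3(BJ)/def2-SVP as at ωB97M-V/def2-TZVP.

How often such an estimate holds was counted on some computed cases of the class; for further cases it may hold less often.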